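`COC(=O)C[S@:3](=O)[O:2][CH2:4][C:7](Cl)=[CH2:5]`

Start with the ring of five reacting atoms, S3, O2, C4, C7 and C5, in this step: `COC(=O)C[S@:3](=O)[O:2][CH2:4][C:7](Cl)=[CH2:5]>>COC(=O)C[S:3](=O)([CH2:5][C:7](Cl)=[CH2:4])=[O:2]`. Follow the ring around and you can read the changes off the drawing. C5-S3 forms and C4-O2 breaks. C7-C4 rises to a double bond, C5-C7 drops to a single bond, and O2-S3 rises to a double bond. So the oxygen that held the allyl chain ends up as a sulfone oxygen, and the chain is attached to sulfur through its other end. The step drawn here, read from left to right, is a [2,3] rearrangement of an allyl sulfinate to an allyl sulfone.

Now, how high is the barrier? One saddle point can carry several correct numbers. Which kind of energy are you quoting? From which starting point are you counting? Let us take those questions in turn.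

To fix our ground, the level is ωB97M-V/def2-TZVP//B3LYP-D3(BJ)/def2-SVP in the gas phase, the energies are given in electronic energy and a barrier is counted from the reactant at its lowest located minimum, unless something else is named. On that convention, the step has a barrier that comes to 36.9 kcal/mol in electronic energy above the reactant at its lowest located minimum at ωB97M-V/def2-TZVP//B3LYP-D3(BJ)/def2-SVP in the gas phase.

What comes after the bare electronic energy? Zero-point energy is the vibrational energy that a molecule keeps even in its vibrational ground state. With that term included, you arrive at a barrier that comes to 35.8 kcal/mol in electronic energy with zero-point energy above the reactant at its lowest located minimum at ωB97M-V/def2-TZVP//B3LYP-D3(BJ)/def2-SVP in the gas phase. What happens with the method used for the geometry? Going from electronic energy to electronic energy with zero-point energy at B3LYP-D3(BJ)/def2-SVP in the gas phase lowers the barrier, counted from the reactant at its lowest located minimum, by 1.1 kcal/mol.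

Enthalpy is next, and the step has a barrier that comes to 35.5 kcal/mol in enthalpy above the reactant at its lowest located minimum at ωB97M-V/def2-TZVP//B3LYP-D3(BJ)/def2-SVP in the gas phase. The same comparison runs like this: going from electronic energy to enthalpy at B3LYP-D3(BJ)/def2-SVP in the gas phase lowers the barrier, counted from the reactant at its lowest located minimum, by 1.4 kcal/mol.

And free energy? The calculation arrives at a barrier that comes to 36.2 kcal/mol in free energy (harmonic, 1 atm) above the reactant at its lowest located minimum at ωB97M-V/def2-TZVP//B3LYP-D3(BJ)/def2-SVP in the gas phase. Going from electronic energy to free energy (harmonic, 1 atm) at B3LYP-D3(BJ)/def2-SVP in the gas phase moves the barrier, counted from the reactant at its lowest located minimum, by 0.7 kcal/mol: the two values count as about the same.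

Now treat the low modes another way, and you find a barrier that comes to 36.0 kcal/mol in free energy (low modes after Grimme, 1 atm) above the reactant at its lowest located minimum at ωB97M-V/def2-TZVP//B3LYP-D3(BJ)/def2-SVP in the gas phase. What about the standard state? The harmonic treatment then has a barrier that comes to 36.2 kcal/mol in free energy (harmonic, 1 M) above the reactant at its lowest located minimum at ωB97M-V/def2-TZVP//B3LYP-D3(BJ)/def2-SVP in the gas phase. The low-mode treatment has a barrier that comes to 36.0 kcal/mol in free energy (low modes after Grimme, 1 M) above the reactant at its lowest located minimum at ωB97M-V/def2-TZVP//B3LYP-D3(BJ)/def2-SVP in the gas phase.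

From where do you count? Every number so far starts from the reactant at its lowest located minimum. The minimum at the reactant end of the path is a starting point of its own, and from it you get a barrier that comes to 35.6 kcal/mol in electronic energy above the minimum at the reactant end of the path at ωB97M-V/def2-TZVP//B3LYP-D3(BJ)/def2-SVP in the gas phase.

Where does the step lead? The path shows a 2.6 kcal/mol reaction energy in electronic energy between the minima at the two ends of the path at B3LYP-D3(BJ)/def2-SVP in the gas phase. The same path shows a -10.1 kcal/mol reaction energy in electronic energy between the minima at the two ends of the path at ωB97M-V/def2-TZVP//B3LYP-D3(BJ)/def2-SVP in the gas phase.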